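Look at `CC[C:9]1=[CH:3][C@H:6]2[CH2:7][CH2:5][C@@H:11]1[C:4](C#N)=[C:10]2C#N>>CC[c:9]1[cH:3][cH:6][c:10](C#N)[c:4](C#N)[cH:11]1.[CH2:7]=[CH2:5]` and ask which bonds have to be made and broken between the labelled atoms. The step drawn here, read from left to right, is a retro-Diels-Alder loss of an alkene from a bicyclooctadiene to an arene. What stands on the left? One molecule, a bicyclic diene with eight ring carbons, in which C7 and C5 are the two methylene carbons of a saturated bridge. That bridge is tied to C6 and C11, the bridgehead carbons, each of which carries one hydrogen. What stands on the right? Two molecules: the arene `CC[c:9]1[cH:3][cH:6][c:10](C#N)[c:4](C#N)[cH:11]1` and ethene `[CH2:7]=[CH2:5]`. Which bonds are gone? C6-C7 breaks and C11-C5 breaks. Which bond is new? No bond on the product side joins two atoms that were apart in the reactant, but C5-C7 rises to a double bond, and that pair of carbons is the ethene. What of the remaining ring? In the reactant C3-C9 and C4-C10 are drawn double, while C6-C3, C6-C10, C9-C11 and C11-C4 are drawn single; on the product side all six are bonds of one arene ring. What sits on those atoms? C9 bears the ethyl group, and C4 and C10 bear one cyano group each, on adjacent carbons of the arene.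

In this class one molecule becomes two; the geometries, the harmonic frequencies and the energies all come from one level, B3LYP-D3(BJ)/def2-SVP in the gas phase; for both reaction energies the reactant side's energy is taken off the product side's: a difference between the separate, relaxed molecules of the two sides; free energies are for ideal gases at 298.15 K, each species at 1 atm. In electronic energy the reaction energy is 4.2 kcal/mol, in free energy -13.0 kcal/mol: this step's correction comes to -17.2 kcal/mol. The entropy term alone comes to -13.9 kcal/mol: two molecules move and turn freely where one did, and what was vibration is now free motion; the rest of the correction, -3.3 kcal/mol, is zero-point energy and thermal enthalpy. Leaving the class aside and counting all 8,144 computed steps in which one molecule becomes two, none larger than 24 non-hydrogen atoms, around a median of -15.1 kcal/mol, four in five of the corrections lie from -17.1 kcal/mol to -13.3 kcal/mol; for a similar step of a class not counted here: take 15.1 kcal/mol off its electronic reaction energy; margin 2.0 kcal/mol. The margin is too narrow for some kinds of splitting, though, which take off about 18 kcal/mol. Counting this class alone, 149 steps give a median correction of -16.5 kcal/mol, four in five between -17.0 kcal/mol and -15.8 kcal/mol; the step told here stands under that range. Knowing the class sharpens the estimate: take 16.5 kcal/mol off the electronic reaction energy of a further step to reach the one in free energy, margin 0.7 kcal/mol (how far that range reaches from its median); such a margin covers the correction alone and says nothing of how accurate either reaction energy is. The coarser rule, worked on this step, gives -10.9 kcal/mol where the calculation has -13.0 kcal/mol: 2.1 kcal/mol apart, outside the coarser rule's margin of 2.0 kcal/mol. With the class known, 4.2 kcal/mol less 16.5 kcal/mol comes to -12.3 kcal/mol, which leaves 0.7 kcal/mol to the computed -13.0 kcal/mol, inside the class's margin of 0.7 kcal/mol; the nearer estimate is the class's; since the class's margin is the longer side of the class's range, a step beyond the end nearer the median can still lie inside that margin.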